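We put the drawing on the board and read the groups around the reacting atoms: `[CH2:7]=[CH:2]COc1c([nH]c(n([c:3]1)[C@H]1C[C@H](F)[C@H](O1)CO)=O)=O>>O1[C@@H]([C@H](C[C@@H]1n1c(=O)[nH]c(c2[c:3]1[C@@H:2]([CH2:7])CO2)=O)F)CO`. C3 is a ring carbon with no hydrogen on it. One neighbour is the ring nitrogen that carries the fluorinated oxygen ring with its hydroxymethyl arm; the other neighbour is the ring carbon that carries the allyl ether oxygen. C2 is the inner alkene carbon of that allyl group: it bears one hydrogen, and it is bonded to the methylene on oxygen and to C7, the terminal methylene. This is a five-membered ring closure by an aryl radical onto an allyl group. Comparing the two sides of the drawing, C2-C3 forms and C7-C2 falls to a single bond. C7 appears in the product as a methylene carrying the unpaired electron, outside the new ring, and C2 is a new stereocentre.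

What do we ask of this step? How far apart are C2 and C3 at the saddle? How long is C7-C2 in the reactant, at the saddle point and in the product?

The computation returns C7-C2 at 1.32 Å at the reactant end. The two atoms of the new bond come next: the computed structure shows C2-C3 measuring 2.29 Å at the saddle, alongside C7-C2 measuring 1.35 Å at the saddle. The computed ring closure shows a C2-C3 length of 1.53 Å at the product end, beside C7-C2 measuring 1.48 Å at the product end.

Now the energy questions: how high is the climb, and where does the step finish? Throughout, numbers mean gas-phase electronic energy, measured from the starting minimum. Behind both energies and geometries stands the neural network potential OrbMol v2. The ring closure faces a 3.7 kcal/mol barrier. The step finishes with a -27.9 kcal/mol reaction energy from one end of the path to the other. The path began from one initial conformer. The potential imitates ωB97M-V with def2-TZVPD.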